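How high is the barrier to this turn? I go to the drawing.

`c1c(C#N)ccc2c1[C@H]([C@@H](C(C)(O2)C)O)n1c(c[cH:3][c:1](c1)[NH:6][C:4]([CH3:5])=[O:7])=O`

What happens here is a turn about the bond from carbon to nitrogen of an N-aryl amide.

I start at the pyridone ring. C1 sits on it, bonded to C3 and to a second ring carbon. N6 hangs on C1 and carries H6. C4 joins N6 and holds O7 and the methyl C5. At the other end of the pyridone, the ring nitrogen bonds to a carbon of a fused frame. That frame has an oxygen ring with two methyls and a hydroxyl, and its benzene ring carries a nitrile. The turning part is the acetyl group, with the pyridone on the other side of the axis.

Behind both geometries and energies stands OrbMol v2 (a neural network potential).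

The drawing leaves questions open. Which atoms flank O7 along the way? How far does C4-N6 stretch? Does N6 stay in one plane? Does the pyridone turn along with the amide?

I take the shape first. The side of O7 is held by C1 before the turn and by H6 after the turn. The torsion angle O7-C4-N6-H6 is about 180° before the turn, 64° at the saddle and about 5° after the turn. The torsion O7-C4-N6-C1 reads -59° in the transition state, against about 0° before the turn and about 175° after the turn. At the transition state C1 and H6 straddle the carbonyl plane and lean toward O7.

Now I read the bonds. C4-N6 passes from 1.37 Å before the turn to 1.46 Å at the transition state and to 1.38 Å after the turn. C4-O7 passes from 1.22 Å before the turn to 1.20 Å at the saddle and to 1.21 Å after the turn. C4-C5 is 1.51 Å before the turn, 1.50 Å in the transition structure and 1.51 Å after the turn.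

I look at the nitrogen. The angle sum at N6 moves from 360° through about 330° in the transition state to 359°. Only one of the two ways over the top was computed.

I look at the pyridone. A turn about N6-C1 comes with the motion. At the saddle point the tilt about N6-C1, counted from flat, comes to about 65°; it is about 0° before the turn and about 85° after the turn.

OrbMol v2 imitates ωB97M-V/def2-TZVPD.

I turn to the energies.

Barriers count from the starting minimum, in gas-phase electronic energy, if nothing else is said.

I find a barrier of 17.0 kcal/mol in electronic energy.

The path started from a single starting conformer.

The end lies 1.7 kcal/mol above the start in electronic energy. I also read a return barrier of 15.3 kcal/mol in electronic energy. I add heat and entropy and get a free energy barrier of 16.9 kcal/mol at 298 K and one atmosphere (Grimme's treatment of low modes). The free energy of the step at 298 K comes to 1.6 kcal/mol.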